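`CS(=O)(=O)[N:7]=[N+:6]=[N-:3].C[C:1]#[C:9]c1ccoc1`

What sits on the reacting atoms? N7 carries the methanesulfonyl group, C1 carries a methyl group, and C9 carries a furan ring. The step as drawn is `CS(=O)(=O)[N:7]=[N+:6]=[N-:3].C[C:1]#[C:9]c1ccoc1>>CS(=O)(=O)[n:7]1[n:6][n:3][c:9](-c2ccoc2)[c:1]1C`. Two bonds form, N7-C1 and N3-C9. The drawn product holds a five-membered ring. As drawn, from left to right, this step is a 1,3-dipolar cycloaddition of an azide to an alkyne.

What has to be known first is how hard this step is, and the structures alone offer only an expectation. The forecaster reasoned that the sulfonyl group would pull electron density from the azide and ease bond formation. It reasoned that the methyl group on C1 would somewhat raise the barrier. The forecaster expected a distortion cost from the loss of linearity at both alkyne carbons. The forecaster concluded that the barrier would come from a balance of that help against those penalties. On the energy of the whole step, the forecaster expected a negative value from trading two pi bonds for two sigma bonds in the new ring. It reasoned that the sulfonyl group on the ring nitrogen would temper the ring's stabilisation. The forecaster expected the furan to lose some conjugation with the former triple bond.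

How high is the barrier, then? Here the level is ωB97M-V/def2-TZVP//B3LYP-D3(BJ)/def2-SVP in the gas phase, energies are told in electronic energy and a barrier is measured from the separated molecules, save where something else is named. The calculation finds a 20.6 kcal/mol barrier above the separated molecules, in electronic energy at ωB97M-V/def2-TZVP//B3LYP-D3(BJ)/def2-SVP in the gas phase. The blind forecast of 19.0 kcal/mol for the barrier in electronic energy above the separated molecules at ωB97M-V/def2-TZVP//B3LYP-D3(BJ)/def2-SVP in the gas phase proved 1.6 kcal/mol too low, which counts as a hit.

Is that the only number the saddle point has? Vibrations at their zero point are the first thing to ask about, and they bring a 21.3 kcal/mol barrier above the separated molecules, in electronic energy with zero-point energy at ωB97M-V/def2-TZVP//B3LYP-D3(BJ)/def2-SVP in the gas phase. The enthalpy of activation is the heat that must be taken up at constant pressure to carry the separated molecules to the saddle point. The computed value is a 20.9 kcal/mol barrier above the separated molecules, in enthalpy at ωB97M-V/def2-TZVP//B3LYP-D3(BJ)/def2-SVP in the gas phase. What does free energy make of it? The harmonic treatment yields a 33.7 kcal/mol barrier above the separated molecules, in free energy (harmonic, 1 atm) at ωB97M-V/def2-TZVP//B3LYP-D3(BJ)/def2-SVP in the gas phase. Going from electronic energy to free energy (harmonic, 1 atm) at B3LYP-D3(BJ)/def2-SVP in the gas phase raises the barrier, counted from the separated molecules, by 13.1 kcal/mol. Do the low modes matter? Handled after Grimme, they give a 34.9 kcal/mol barrier above the separated molecules, in free energy (low modes after Grimme, 1 atm) at ωB97M-V/def2-TZVP//B3LYP-D3(BJ)/def2-SVP in the gas phase. The standard state is still open. Under the other choice, the harmonic treatment comes to a 31.9 kcal/mol barrier above the separated molecules, in free energy (harmonic, 1 M) at ωB97M-V/def2-TZVP//B3LYP-D3(BJ)/def2-SVP in the gas phase. The Grimme treatment there stands at a 33.0 kcal/mol barrier above the separated molecules, in free energy (low modes after Grimme, 1 M) at ωB97M-V/def2-TZVP//B3LYP-D3(BJ)/def2-SVP in the gas phase.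

Where does the step lead? The path shows a reaction energy that comes to -56.0 kcal/mol between the minima at the two ends of the path, in electronic energy at B3LYP-D3(BJ)/def2-SVP in the gas phase. The step also carries a reaction energy that comes to -58.2 kcal/mol between the minima at the two ends of the path, in electronic energy at ωB97M-V/def2-TZVP//B3LYP-D3(BJ)/def2-SVP in the gas phase. The free molecules have a reaction energy that comes to -64.8 kcal/mol between the separate, relaxed molecules of the two sides, in electronic energy at ωB97M-V/def2-TZVP//B3LYP-D3(BJ)/def2-SVP in the gas phase. The blind forecast of -60.0 kcal/mol for the reaction energy in electronic energy between the separate, relaxed molecules of the two sides at ωB97M-V/def2-TZVP//B3LYP-D3(BJ)/def2-SVP in the gas phase proved 4.8 kcal/mol too high.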